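The ethyl member is drawn as `CC/[CH:3]=[N+:5](/C)[O-:6].FC[C:2]#[CH:1]>>CC[C@@H:3]1[N:5](C)[O:6][CH:1]=[C:2]1CF`, the vinyl member as `C=C/[CH:3]=[N+:5](/C)[O-:6].FC[C:2]#[CH:1]>>C=C[C@@H:3]1[N:5](C)[O:6][CH:1]=[C:2]1CF`. The pair shown is made of two reactions of a single class: from left to right as drawn, a 1,3-dipolar cycloaddition of a nitrone to an alkyne each time.

The single change between the two structures is the group on C3: an ethyl group in the ethyl member, a vinyl group in the vinyl member. The left-hand side of each reaction holds two molecules. One is the nitrone, in which C3 is doubly bonded to N5, N5 carries a positive formal charge and O6, bonded to N5, a negative one. The other is a terminal alkyne, with C1 triply bonded to C2 and a fluoromethyl group on C2. The right-hand side holds one neutral molecule, a ring of five atoms in the sequence C3, N5, O6, C1, C2. Two bonds are present there that the left-hand side lacks: C3-C2 and O6-C1. No bond between two atoms is gone. C3-N5 drops to a single bond, and C2-C1 is a double bond on the right-hand side in place of the triple bond on the left. The formal charges on N5 and O6 are gone. In both members the changed group is attached directly to C3, an atom whose bonds change: on the left-hand side at the carbon end of the C3-N5 double bond, on the right-hand side at the ring carbon that carries the new C3-C2 bond.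

Two reaction energies within 1.0 kcal/mol of each other are too close to call; otherwise the more negative one is named as the lower; the four reaction energies are electronic energies, computed at B3LYP-D3(BJ)/def2-SVP; in the solvent model no structure is relaxed again: reactants and products stand as optimised in the gas phase; both reaction energies are defined alike: the difference between the separate, relaxed molecules of the two sides, with the left-hand side subtracted. In the gas phase the ethyl member shows a reaction energy of -52.6 kcal/mol, the vinyl member one of -46.1 kcal/mol; the difference comes to 6.5 kcal/mol, and the lower value belongs to the ethyl member. The reaction energies in a conductor-like polarizable continuum model of acetonitrile are -47.5 kcal/mol (the ethyl member) and -40.7 kcal/mol (the vinyl member); the two differ by 6.8 kcal/mol, with the ethyl member the lower. On paper, the vinyl member's reaction forwards and the ethyl member's backwards add up to an exchange, whose energy is the vinyl member's reaction energy less the ethyl member's. The step from the gas phase to the conductor-like model of acetonitrile changes the reaction energy of the ethyl member by +5.1 kcal/mol and that of the vinyl member by +5.4 kcal/mol; the difference reads +6.5 kcal/mol in the gas phase and +6.8 kcal/mol in the conductor-like model of acetonitrile and so changes by 0.3 kcal/mol. In this class, where 301 pairs of 307 reactions are counted, this change of medium shifts a reaction energy by 5.4 kcal/mol and the difference within a pair by 0.4 kcal/mol, median sizes; in eight pairs out of ten the difference changes by at most 1.0 kcal/mol; a lower member is named in the gas phase in 193 pairs; in the conductor-like model of acetonitrile that member stays lower in 174, gives way in none, and the call is too close in 19; this pair is part of that count. Given a further pair from this class, estimate the difference in the conductor-like model of acetonitrile by the one in the gas phase; eight times out of ten the two lie within 1.0 kcal/mol; in 174 of the 193 ranked pairs the lower member stays the same; the 0.4 kcal/mol of a difference compares with 5.4 kcal/mol for a reaction energy on its own: at least double; what is measured is the change of medium, not the error of the continuum model. This pair: a change of 0.3 kcal/mol in the difference, within the 1.0 kcal/mol that covers eight pairs in ten; in the gas phase as in the conductor-like model of acetonitrile, the lower reaction energy belongs to the ethyl member.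

How often such an estimate holds was counted on some computed cases of the class; for further cases it may hold less often.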